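`C[C:2](N[CH:9]=[O:8])=[C:5](C)C`

What does swapping the hydrogen on C9 for an amino group do to this ring closure?

Let us start with what the drawings tell us. The hydrogen member is `C[C:5](C)=[C:2](C)N[CH:9]=[O:8]` and the amino member is `C[C:5](C)=[C:2](C)N[C:9](N)=[O:8]`. In both, a nitrogen links C2 to the carbonyl carbon C9. C2 carries one methyl group and is double-bonded to C5, which carries two methyl groups. The whole change is on C9, the hydrogen in one member and the amino group in the other. C9 gains a bond in this step, and the varied group sits right on it.

Now look at where the reaction goes: `C[C:2](N[CH:9]=[O:8])=[C:5](C)C>>C[C:2]12N[CH:9]1[O:8][C:5]2(C)C`. C2-C9 forms and C5-O8 forms, while C2-C5 and C9-O8 each drop to a single bond. The drawn product has a three-membered ring holding the nitrogen, fused along C2-C9 to a four-membered ring holding O8.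

Here is what one would expect from the drawings, as a forecaster working blind told it. The forecaster reasoned that C2 would reach for C9 and that O8 would then swing onto C5. It reasoned that the willingness of C9 to accept a carbon nucleophile would be the key quantity. The forecaster thought that a second nitrogen on C9 would delocalise the carbonyl more strongly and make C9 less electrophilic. The amino group should also cost more conjugation when C9 pyramidalises. The hydrogen should leave C9 small and comparatively reactive. The forecaster concluded that the hydrogen member should have the lower barrier, and that a definite gap should separate the members.

What follows is electronic energy at ωB97M-V/def2-TZVP on geometries from B3LYP-D3(BJ)/def2-SVP in the gas phase wherever nothing else is named, with each barrier counted from the minimum at the reactant end of the path. The blind forecast that the hydrogen member would have the lower barrier does not hold: the barrier in electronic energy above the minimum at the reactant end of the path at ωB97M-V/def2-TZVP//B3LYP-D3(BJ)/def2-SVP in the gas phase for the hydrogen member, 83.2 kcal/mol, is higher than that for the amino member, 82.0 kcal/mol. On the size of the gap, the blind forecast of 4.0 kcal/mol for the gap by which the hydrogen member would lie below the other, both barriers taken in electronic energy above the minimum at the reactant end of the path at ωB97M-V/def2-TZVP//B3LYP-D3(BJ)/def2-SVP in the gas phase, came out 5.2 kcal/mol too large. Stated from one member to the other, the barrier in electronic energy above the minimum at the reactant end of the path at ωB97M-V/def2-TZVP//B3LYP-D3(BJ)/def2-SVP in the gas phase of the amino member lies 1.2 kcal/mol below that of the hydrogen member.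

Now we can look at the two transition states. The varied group stands on C9. The next bond to ask about is the one that joins C9 to C2. In the optimised structures, C2-C9 at the transition state of the hydrogen member, 1.58 Å, is shorter than C9-C2 at the transition state of the amino member, 1.67 Å. The bond orders are of Wiberg's kind, in the IAO basis, at B3LYP-D3(BJ)/def2-SVP. For this same bond, the share of its change in bond order that C9-C2 has made at the transition state of the amino member, 61%, is smaller than the share of its change in bond order that C2-C9 has made at the transition state of the hydrogen member, 75%.

Then comes C5-O8, the bond that closes the ring through oxygen. In the calculation, C5-O8 at the transition state of the hydrogen member, 2.18 Å, is longer than that bond at the transition state of the amino member, 2.04 Å. Counted by bond order, the share of its change in bond order that C5-O8 has made at the transition state of the hydrogen member, 36%, and that at the transition state of the amino member, 39%, are about the same. Within the hydrogen member, at the transition state of the hydrogen member, C5-O8 is less advanced than C2-C9. As for the place of the saddle point along the path, the transition state is central in both members.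

Next, look at where the step ends. At the product end of the path, the reaction energy in electronic energy between the minima at the two ends of the path at ωB97M-V/def2-TZVP//B3LYP-D3(BJ)/def2-SVP in the gas phase for the hydrogen member, 41.4 kcal/mol, is lower than that for the amino member, 46.8 kcal/mol.

Does the C5-O8 distance at the transition state go along with the barrier here?

In this pair the lower barrier in electronic energy above the minimum at the reactant end of the path at ωB97M-V/def2-TZVP//B3LYP-D3(BJ)/def2-SVP in the gas phase goes with the shorter C5-O8 distance at the transition state.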